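B: In `c1c(C(F)(F)F)cc(cc1)S(=O)(N1C[C@H](C[CH:1]C)Oc2c1cc(cc2)-c1cc(ccc1F)F)=O.[CH2:7]=[CH:6]C#N>>c1(ccc2O[C@H](CN(S(=O)(=O)c3cccc(c3)C(F)(F)F)c2c1)C[C@@H:1](C)[CH2:7][CH:6]C#N)-c1c(F)ccc(F)c1`, how high is the barrier of this step, and what does its transition state look like?

A: In kind, the step is an addition of a carbon radical to an alkene with an acceptor group.

B: Read the drawing with me: which bonds change?

A: One bond forms, C1-C7. C7-C6 becomes a single bond. In the product the open valence stands on C6, next to the cyano group.

B: What sits on the reacting atoms?

A: C1 carries a methyl group, one hydrogen and a methylene group that links it to the ring of the substrate, which holds oxygen and nitrogen. C7 carries two hydrogens, and C6 carries one hydrogen and the cyano group.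

B: How close are C1 and C7 at the saddle point, and how far has C7-C6 stretched there?

A: The optimised structure shows C1-C7 measuring 2.31 Å in the transition state, alongside a C7-C6 distance of 1.35 Å at the transition state.

B: And the two sides of that picture?

A: C7-C6 shows a C7-C6 separation of 1.33 Å at the path's reactant end, against a C7-C6 distance of 1.49 Å at the path's end. The new bond measures a C1-C7 distance of 1.55 Å in the path's last minimum.

B: What is the barrier, then?

A: Now the energies: the measure is gas-phase free energy (298 K, 1 atm, low modes treated after Grimme), from the partners' complex. OrbMol v2 (a neural network potential) provided energies and structures. This step has a 6.2 kcal/mol barrier. Only one starting conformer and arrangement of the partners was followed.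

B: And where does the step finish?

A: This step carries a -22.5 kcal/mol reaction energy, from the first minimum to the last. The potential imitates ωB97M-V with def2-TZVPD.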